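Faced with `N#C[C:3]1=[CH:1]CCCC1.FC(F)(F)[C:2](=[O:10])[O:9][OH:4]>>N#C[C@:3]12CCCC[C@H:1]1[O:4]2.FC(F)(F)[C:2]([OH:10])=[O:9]`, the forecaster thought of the outer peroxide oxygen O4 going over to both C1 and C3. The step drawn here, read from left to right, is an epoxidation of an alkene by a peracid (the Prilezhaev reaction). Partner A is `N#C[C:3]1=[CH:1]CCCC1`, which bears C1 and C3, and partner B is `[O:10]=[C:2]([O:9][OH:4])C(F)(F)F`, which bears C2, O4, H4, O9 and O10. Read off the drawing, three bonds form, namely C3-O4, C1-O4 and H4-O10, and two break, namely O4-H4 and O4-O9. The cyano group stands on C3, while C1 carries a hydrogen, and both are members of a six-membered ring.

What would set the height of the climb? The forecaster reasoned that the trifluoromethyl group should make partner B a strong oxygen donor. It reasoned that the cyano group should make partner A a poorer nucleophile. The forecaster argued that the free-energy barrier should also include the cost of bringing two molecules together.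

Where would the atoms stand at the top? The forecaster expected O4 to bind preferentially to C1, because C3 carries the cyano group. It expected C3-O4 to stay clearly longer than C1-O4. H4 should stay essentially bonded to O4, with O4-H4 only slightly stretched toward O10. The forecaster reasoned that the deactivated alkene should shift the transition state somewhat later. The forecaster concluded that the transition state should be central, with the peroxide bond partly broken and the new carbon-oxygen bonds far from formed.

All of that came from the drawing alone, and each claim needs its own check. Is there one barrier to ask about, or several? The path has a single stage, and its saddle point has a single imaginary frequency of 391i cm-1.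

How far does O4 stand from C3 at that point? A length needs a scale, and the finished bond supplies one. The product end of the path has C3-O4 at 1.44 Å at the product end of the path, and the transition state has C3-O4 at 2.15 Å at the transition state. The forecast of 2.30 Å for C3-O4 is 0.15 Å longer than the calculated value and counts as a hit. What about the other carbon? C3-O4 at the transition state, 2.15 Å, is longer than C1-O4, 2.03 Å.

Has H4 begun to leave O4? The reactant end of the path has O4-H4 at 0.99 Å at the reactant end of the path, and the transition state has O4-H4 at 1.01 Å at the transition state. The forecast of 1.02 Å for O4-H4 is 0.01 Å longer than the calculated value and counts as a hit. And how close has H4 come to its destination, O10? O4-H4 at the transition state, 1.01 Å, is shorter than H4-O10, 1.71 Å. The peroxide bond still needs checking. The reactant end of the path has O4-O9 at 1.43 Å at the reactant end of the path, and the transition state has O4-O9 at 1.84 Å at the transition state.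

Separate lengths leave one question open: how far has each bond come along its own change? That calls for a common measure. The charges are IAO charges and the bond orders are of Wiberg's kind, in the IAO basis, at B3LYP-D3(BJ)/def2-SVP. C3-O4 stands at 27% of its change in bond order at the transition state, C1-O4 stands at 36% of its change in bond order and O4-O9 stands at 48% of its change in bond order. For the two bonds to H4, O4-H4 stands at 8% of its change in bond order, and H4-O10 stands at 9% of its change in bond order. On average the several forming and breaking bonds stand at 26% of their change in bond order. The blind forecast that the transition state would be central does not hold: the transition state is early.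

Which way does charge pass between the two partners? Two kinds of evidence can answer this, the orbitals and the charges themselves. The gap from the HOMO of partner A to the LUMO of partner B at B3LYP-D3(BJ)/def2-SVP, 5.5 eV, is smaller than the gap from the HOMO of partner B to the LUMO of partner A at B3LYP-D3(BJ)/def2-SVP, 7.5 eV. Partner A has given up 0.35 e of charge at the transition state, and partner B has taken up 0.35 e of charge at the transition state. On the oxygen that stays with the acid, the calculation has -0.13 e on O9 at the reactant end of the path, and then -0.32 e on O9 at the transition state.

Only the energies remain, and a number means nothing until its terms are fixed. Here the level is ωB97X-D/def2-TZVP//B3LYP-D3(BJ)/def2-SVP in the gas phase, energies are told in free energy (harmonic, 1 atm) and a barrier is measured from the separated molecules, save where something else is named. The two sides of the drawing stand apart by a reaction energy of -48.2 kcal/mol at ωB97X-D/def2-TZVP//B3LYP-D3(BJ)/def2-SVP in the gas phase, in free energy (harmonic, 1 atm), between the separate, relaxed molecules of the two sides. How high is the climb itself, and how much does the answer depend on the choice of functional? On the geometries optimised at B3LYP-D3(BJ)/def2-SVP, the saddle point's and those of the minima on both sides, the barrier in free energy (harmonic, 1 atm) above the separated molecules in the gas phase comes to 19.4 kcal/mol at B3LYP-D3(BJ)/def2-SVP, 18.5 kcal/mol at B3LYP-D3(BJ)/6-31G(d), 33.6 kcal/mol at M06-2X/6-31G(d), 25.2 kcal/mol at PBE0-D3(BJ)/def2-TZVP and 31.7 kcal/mol at ωB97X-D/def2-TZVP. The blind forecast of 28.0 kcal/mol for the barrier in free energy (harmonic, 1 atm) above the separated molecules at ωB97X-D/def2-TZVP//B3LYP-D3(BJ)/def2-SVP in the gas phase lies 3.7 kcal/mol under the calculated value.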